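The drawing sets an imine carbon and an alkene carbon side by side in one molecule, with a peroxide oxygen in the other: `[H]/N=[CH:6]/[C:5](=C)C.O[OH:9]>>C=[CH:5]C.[H]/N=[CH:6]/[O:9]O`. In this step a carbon-hydrogen bond forms, a carbon-oxygen bond forms, a carbon-carbon bond breaks and a hydrogen-oxygen bond breaks; the steps of its class, steps that start from two molecules, taken from a public data set and computed anew, all share this pattern of bonds between the same elements. The sorting looks at the changing bonds and at which of them share an atom, at nothing beyond in the molecules; the members hold up to 10 non-hydrogen atoms.

The imine end of the larger molecule is C6. It carries one hydrogen and a double bond to a nitrogen that bears a hydrogen of its own. Bonded to C6 is C5, which carries a methyl group and a double bond to a methylene end, and the single bond C5-C6 is the only link between the imine part and the alkene part. The partner is hydrogen peroxide: O9 carries H9 and is bonded to the other oxygen, which bears the second hydrogen of the molecule. In this step C5-C6 breaks and O9-H9 breaks, while C5-H9 forms and C6-O9 forms. At the saddle point C5, C6, O9 and H9 make up a ring of four atoms. Two molecules result: propene, where C5 now bears the former H9 in the position that held C6, and a peroxide of the imine, where C6 now bears O9 and with it a chain of two oxygens that ends in a hydroxyl group.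

In this class two molecules meet at the saddle point; level, geometries and harmonic frequencies: B3LYP-D3(BJ)/def2-SVP; ideal gases, 298.15 K, 1 atm each; barriers count from the separated molecules. Three terms lead from the electronic barrier to the free energy of activation: zero-point energy, thermal enthalpy, and minus the temperature times the entropy, each as a change. This step's barrier: 69.3 kcal/mol in electronic energy, 77.2 kcal/mol in free energy; the correction is +7.9 kcal/mol. Two molecules become one unit at the saddle point, so free motion turns into vibration: the entropy term alone comes to +11.7 kcal/mol. Counted over 66 of the class's steps, the correction has a median of +7.8 kcal/mol; the middle four fifths reach from +6.5 kcal/mol to +9.8 kcal/mol; the step told here lies inside that range. On a further step of the class add 7.8 kcal/mol to the electronic barrier and keep a margin of 2.0 kcal/mol: that held in at least four of five counted steps. Here: 77.1 kcal/mol by the sum, 77.2 kcal/mol by the calculation: 0.1 kcal/mol apart, inside the margin. B3LYP-D3(BJ)/def2-SVP puts this step's electronic barrier too low: on the same geometries ωB97M-V/def2-TZVP gives 77.6 kcal/mol.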